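Two reactions to keep straight: `C=C/[CH:8]=[N+:9](\C)[CH2-:5].CO[CH:1]=[CH2:2]>>C=C[C@@H:8]1[N:9](C)[CH2:5][CH2:2][C@H:1]1OC` and `C/[N+:9]([CH2-:5])=[CH:8]\C.CO[CH:1]=[CH2:2]>>CO[C@@H:1]1[C@@H:8](C)[N:9](C)[CH2:5][CH2:2]1`. The two reactions shown share their class: either one, taken from left to right as drawn, is a 1,3-dipolar cycloaddition of an azomethine ylide to an alkene.

What stays the same: each left-hand side has one azomethine ylide and the same alkene, and each right-hand side has a single neutral molecule. The alkene has its methoxy group on C1 and a bare methylene end at C2. In the ylide, C8 is double-bonded to N9, N9 bears a methyl group and a formal plus charge, and C5 is a methylene end with a formal minus charge.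

Note to self, what's new on the right: C8-C1 forms and C5-C2 forms, in both the vinyl member and the methyl member. These two new bonds close a five-membered ring of C1, C2, C5, N9 and C8, with N9 now a neutral amine nitrogen. Gone on the right: the C8-N9 double bond, which drops to a single bond; the C1-C2 double bond, which drops to a single bond; and the two formal charges. C1 and C8 are drawn as stereocentres in each product.

The one thing changed is the group on C8: vinyl in the vinyl member, methyl in the methyl member. On the left it sits directly on C8, an atom whose bonds change, next to N9. On the right it sits on that same atom, now a ring carbon between N9 and C1.

Reactants and products keep the structures optimised at B3LYP-D3(BJ)/def2-SVP, at whichever level their energy is computed; only the level changes; the reaction energies stay electronic and in the gas phase; one definition serves both members: right-hand side less left-hand side, taken between the separate, relaxed molecules of the two sides; lower means more negative or less positive, and a lower member is named only where the two differ by more than 1.0 kcal/mol. At B3LYP-D3(BJ)/def2-SVP the reaction energy of the vinyl member is -57.2 kcal/mol and that of the methyl member -68.7 kcal/mol; the difference comes to 11.5 kcal/mol, and the lower value belongs to the methyl member. The reaction energies at ωB97M-V/def2-TZVP are -65.9 kcal/mol (the vinyl member) and -74.9 kcal/mol (the methyl member), so that the methyl member lies 9.0 kcal/mol lower. The methyl member's reaction energy less the vinyl member's equals the energy of an exchange on paper, in which the methyl member's reaction runs forwards and the vinyl member's backwards. The shifts from B3LYP-D3(BJ)/def2-SVP to ωB97M-V/def2-TZVP are -8.7 kcal/mol (the vinyl member) and -6.2 kcal/mol (the methyl member); with its sign, the difference is -11.5 kcal/mol before and -9.0 kcal/mol after the change, 2.5 kcal/mol apart. In this class, where 603 pairs of 487 reactions are counted, one reaction energy shifts by 6.5 kcal/mol and a pair's difference by 0.8 kcal/mol (median sizes); in eight pairs out of ten the difference changes by 1.4 kcal/mol at most; for the 488 pairs that can be ranked at B3LYP-D3(BJ)/def2-SVP, the ranking at ωB97M-V/def2-TZVP is the same in 442, reversed in 2 and too close to call in 44; the pairs counted for the class include this pair. If a pair is a new one of this class, no correction is applied: the difference at B3LYP-D3(BJ)/def2-SVP is taken over at ωB97M-V/def2-TZVP, and eight times out of ten that misses by 1.4 kcal/mol or less; the ranking is kept in 442 of 488 ranked pairs; one reaction energy alone shifts by 6.5 kcal/mol in the median, at least double the 0.8 kcal/mol of a difference; what is measured is the change of level, not the error of either level. Held against that rule, this pair's difference changes by 2.5 kcal/mol, outside the rule's 1.4 kcal/mol; and the methyl member keeps the lower reaction energy from B3LYP-D3(BJ)/def2-SVP to ωB97M-V/def2-TZVP.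

How often such an estimate holds was counted on some computed cases of the class; for further cases it may hold less often.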